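The forecaster could see the two drawn molecules, the list of bonds that change, and the name of the method; of the computed energies, lengths and bond orders it could see nothing. The reaction is `Cl[C:1]#[N+:7][N-:2]c1ccccc1.O=[N+]([O-])[CH:3]=[CH2:9]>>O=[N+]([O-])[C@H:3]1[C:1](Cl)=[N:7][N:2](c2ccccc2)[CH2:9]1`, and partner A is `Cl[C:1]#[N+:7][N-:2]c1ccccc1`, which bears C1, N2 and N7, and partner B is `[CH2:9]=[CH:3][N+](=O)[O-]`, which bears C3 and C9. In partner A the chlorine sits on C1, N7 stands in the middle, and N2 carries the phenyl ring. In partner B the nitro group sits on C3, and C9 is the unsubstituted methylene end. Two bonds form, C1-C3 and N2-C9, so the product holds a ring of five atoms in which the nitro-bearing carbon is the neighbour of the chlorine-bearing carbon.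

The forecaster reasoned that the main orbital interaction would run from the highest occupied orbital of the three-atom partner into the lowest empty orbital of the nitroalkene. It reasoned that this empty orbital should have its largest coefficient on the unsubstituted carbon. From this the forecaster concluded that the carbon-nitrogen contact should be the tighter of the two at the saddle point, and that the carbon-carbon contact should be clearly longer. The forecaster thought that the three-atom partner would need to bend only slightly, and it reasoned that the polarised alkene should bring the barrier down further. A low but positive barrier was therefore expected. The forecaster argued that both new bonds would still be long beside their final lengths, so the transition state was expected to lie early on the path.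

The geometry comes before the energies. In the optimised saddle point the reacting atoms form a ring of five atoms, and the structure has a single imaginary frequency of 226i cm-1. The carbon-carbon contact appears as a C1-C3 distance of 2.38 Å at the transition state, against a C1-C3 distance of 1.51 Å at the product end of the path. On that length, the blind forecast of 2.55 Å for C1-C3 at the transition state was 0.17 Å too long. The contact between nitrogen and the methylene carbon shows an N2-C9 distance of 2.38 Å, to be set beside an N2-C9 distance of 1.47 Å at the product end of the path. The blind forecast of 2.10 Å for N2-C9 at the transition state was 0.28 Å too short.

How far the electrons have moved is a separate question, and a convention is needed for it: by bond order is meant the Wiberg bond order in the IAO basis, by charge the IAO charge, at B3LYP-D3(BJ)/def2-SVP. By that count, the bond order of C1-C3 at the transition state, 0.19, and that of N2-C9, 0.21, are about the same. Within the two partners the calculation finds a bond order of 2.01 for C1-N7 at the transition state, a bond order of 1.43 for N7-N2 and a bond order of 1.68 for C3-C9. Expressed as progress, on average the two forming bonds stand at 19% of their change in bond order. As to the place of the saddle point on the path, the blind forecast that the transition state would be early holds: the transition state is early.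

The frontier orbitals of the separate partners can be set side by side: the gap from the HOMO of partner A to the LUMO of partner B at B3LYP-D3(BJ)/def2-SVP, 3.4 eV, is smaller than the gap from the HOMO of partner B to the LUMO of partner A at B3LYP-D3(BJ)/def2-SVP, 5.8 eV. In charge, partner A has given up 0.09 e of charge at the transition state.

What remains is the energy. For all that follows, barriers are counted from the separated molecules; unless something else is named they are given in electronic energy, in the gas phase, at PBE0-D3(BJ)/def2-TZVP//B3LYP-D3(BJ)/def2-SVP. The product side is reached with a reaction energy of -72.4 kcal/mol in electronic energy between the separate, relaxed molecules of the two sides at PBE0-D3(BJ)/def2-TZVP//B3LYP-D3(BJ)/def2-SVP in the gas phase. A split of the barrier at the level of the geometry is available: the 7.3 kcal/mol of electronic energy to distort partner A, the 2.2 kcal/mol of electronic energy to distort partner B and the electronic interaction energy of -14.0 kcal/mol between them add up to the barrier of -4.5 kcal/mol in electronic energy above the separated molecules at B3LYP-D3(BJ)/def2-SVP in the gas phase. With the larger basis the saddle point has a barrier in electronic energy above the separated molecules at PBE0-D3(BJ)/def2-TZVP//B3LYP-D3(BJ)/def2-SVP in the gas phase that comes to -2.5 kcal/mol. For this quantity, the blind forecast of 7.0 kcal/mol for the barrier in electronic energy above the separated molecules at PBE0-D3(BJ)/def2-TZVP//B3LYP-D3(BJ)/def2-SVP in the gas phase was 9.5 kcal/mol too high.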